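`[H]/N=C1\C[O:4]\[C:6]1=N\[H].[CH2:8]=[CH2:1]>>[H]/N=C1\C[O:4][CH2:1][CH2:8]\[C:6]1=N\[H]`

The steps classed with this one are steps that start from two molecules, taken from a public data set and computed anew; they share one pattern of bonds with it: a carbon-carbon bond forms, a carbon-oxygen bond forms, a carbon-oxygen bond breaks and a carbon-carbon double bond becomes a single bond. The class takes in which changing bonds share an atom and leaves out all else in a structure; in size the members go up to 10 non-hydrogen atoms.

C8-C6 and C1-O4 have to be made, C6-O4 has to be broken, and C1-C8 drops to a single bond. The first molecule is an oxetane: a four-membered ring of O4, C6, a second imine carbon and a methylene carbon. O4 is bonded to C6 on one side and to that methylene carbon on the other. C6 and the second imine carbon are bonded to each other, and each carries an imine group with one hydrogen on its nitrogen. C6 bears no hydrogen: its neighbours are O4, the imine nitrogen and the second imine carbon. The second molecule is ethene, with C1 and C8 joined by the double bond and two hydrogens on each. At the saddle point C1, C8, C6 and O4 form a ring of four atoms. The product is a six-membered ring in which the two ethene carbons link O4 to C6. O4 now bears C1 in place of C6, C6 now bears C8 in place of O4, and C1 and C8 are both methylene groups.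

On geometries from B3LYP-D3(BJ)/def2-SVP throughout: electronic energies in the gas phase, with barriers from the separated molecules. Between M06-2X/def2-TZVP and ωB97M-V/def2-TZVP this step's barrier moves by -1.6 kcal/mol: from 63.4 kcal/mol to 61.8 kcal/mol. In its class, 179 steps computed alike, the same change comes to -2.8 kcal/mol in the median and to between -4.1 kcal/mol and -1.7 kcal/mol in eight of ten: this step lies over the upper end of that span. For a next step computed alike expect the barrier at ωB97M-V/def2-TZVP within 1.3 kcal/mol of its barrier at M06-2X/def2-TZVP plus the class's median: in the class itself that held for eight of ten or more of the steps. Left as it stands, this step's 63.4 kcal/mol at M06-2X/def2-TZVP lies 1.6 kcal/mol from its barrier at ωB97M-V/def2-TZVP; the class's median added gives a sum of 60.6 kcal/mol, 1.2 kcal/mol away: within the allowance; the allowance is the longer of the span's two sides from the median, so a step beyond the end nearer the median can still lie within the allowance. This step is one of the 179 steps counted.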